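`Br[c:8]1[cH:2][cH:4]o[cH:7]1.O=[N+]([O-])/[CH:6]=[CH:3]/C(F)(F)F`

Both reactions join `Br[c:8]1[cH:2][cH:4]o[cH:7]1` to an alkene that carries a nitro group on C6. The furan ring bonds through C4 and C7, the two carbons beside its oxygen, and the alkene bonds through C6 and C3. C4-C6 and C7-C3 form, C2-C8 rises to a double bond, and C4-C2, C8-C7 and C6-C3 each drop to a single bond. The bromine stands on C8, next to the reacting atom C7. The one change is the group on C3: trifluoromethyl in `O=[N+]([O-])/[CH:6]=[CH:3]/C(F)(F)F`, methoxy in `CO/C=C/[N+](=O)[O-]`. That group sits directly on an atom that gains a bond.

From the structures, the forecaster reasoned that the nitro group would make the alkene a good acceptor toward the furan. A methoxy group on C3 was expected to feed its lone pair through the alkene into the nitro group. The forecaster argued that this push-pull conjugation would stabilise the alkene before reaction and that it would have to be given up when C3 becomes tetrahedral. A trifluoromethyl group was expected to reinforce the nitro group and to offer no such conjugation. The forecaster concluded that the trifluoromethyl member would have the lower barrier, and it guessed a size for the gap.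

What follows is electronic energy at ωB97M-V/def2-TZVP on geometries from B3LYP-D3(BJ)/def2-SVP in the gas phase wherever nothing else is named, with each barrier counted from the separated molecules. On the direction of the effect, the blind forecast that the trifluoromethyl member would have the lower barrier holds: the barrier in electronic energy above the separated molecules at ωB97M-V/def2-TZVP//B3LYP-D3(BJ)/def2-SVP in the gas phase for the trifluoromethyl member, 11.0 kcal/mol, is lower than that for the methoxy member, 22.7 kcal/mol. The blind forecast of 5.0 kcal/mol for the gap by which the trifluoromethyl member would lie below the other, both barriers taken in electronic energy above the separated molecules at ωB97M-V/def2-TZVP//B3LYP-D3(BJ)/def2-SVP in the gas phase, came out 6.7 kcal/mol too small. From one member to the other, the barrier in electronic energy above the separated molecules at ωB97M-V/def2-TZVP//B3LYP-D3(BJ)/def2-SVP in the gas phase of the methoxy member lies 11.7 kcal/mol above that of the trifluoromethyl member. The barrier in electronic energy above the separated molecules at B3LYP-D3(BJ)/def2-SVP in the gas phase for the methoxy member, 18.9 kcal/mol, is higher than that for the trifluoromethyl member, 6.3 kcal/mol.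

By bond order is meant the Wiberg bond order in the IAO basis, by charge the IAO charge, at B3LYP-D3(BJ)/def2-SVP. The changed group stands on C3. The bond to ask about is C7-C3, then C4-C6 at the nitro end. C7-C3 is further along than C4-C6 at the transition state of the methoxy member. The two forming bonds can also be taken as a pair: the mean share of their change in bond order that the two forming bonds have made at the transition state of the methoxy member, 48%, is larger than that at the transition state of the trifluoromethyl member, 42%. The transition state is central in both members. Charge comes next, on the atom that carries the changed group: the charge on C3 at the transition state of the trifluoromethyl member, -0.19 e, is more negative than that at the transition state of the methoxy member, 0.08 e. At the nitro end, the charge on C6 at the transition state of the methoxy member, -0.20 e, is more negative than that at the transition state of the trifluoromethyl member, -0.14 e. The two members are about the same in the charge on C4, the charge on C7 and the synchronicity, all at the transition state. The step ends in the oxygen-bridged products `O=[N+]([O-])[C@H]1[C@H](C(F)(F)F)[C@@H]2O[C@H]1C=C2Br` and `CO[C@H]1[C@H]([N+](=O)[O-])[C@@H]2C=C(Br)[C@H]1O2`, and the reaction energy in electronic energy between the separate, relaxed molecules of the two sides at ωB97M-V/def2-TZVP//B3LYP-D3(BJ)/def2-SVP in the gas phase for the trifluoromethyl member, -22.6 kcal/mol, is lower than that for the methoxy member, -12.5 kcal/mol.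

Does the charge on C6 at the transition state go along with the barrier in this pair?

In this pair the lower barrier in electronic energy above the separated molecules at ωB97M-V/def2-TZVP//B3LYP-D3(BJ)/def2-SVP in the gas phase goes with the less negative charge on C6 at the transition state.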